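In the reaction `[CH:1]#[N+:8][NH-:2].C1CC1[C:3]#[CH:5]>>C1CC1[c:3]1[cH:1][n:8][nH:2][cH:5]1`, a hydrogen sits on each end of the nitrile imine, on C1 and on N2, and the alkyne carries a cyclopropyl group on C3 and a hydrogen on C5. The step drawn here, read from left to right, is a 1,3-dipolar cycloaddition of a nitrile imine to an alkyne. The nitrile imine `[CH:1]#[N+:8][NH-:2]` is a chain of three heavy atoms. C1 is joined to N8 by a triple bond, and N8 to N2 by a single bond. N8 carries a formal positive charge and N2 a formal negative charge, so the molecule is neutral overall, and its two ends are C1 and N2. Neither end bears any group beyond its hydrogen. The alkyne `C1CC1[C:3]#[CH:5]` has its triple bond between C3 and C5: C3 is the internal carbon, bonded to a carbon of the three-membered ring, and C5 is the terminal carbon. Two bonds form between the molecules. C1-C3 joins the carbon end of the nitrile imine to the alkyne carbon that bears the ring, and N2-C5 joins the nitrogen end to the terminal alkyne carbon. C1-N8, a triple bond in the nitrile imine, is a double bond in a Kekulé form of the product, and C3-C5, a triple bond in the alkyne, is a double bond in that form too. The product is the pyrazole `[cH:1]1[n:8][nH:2][cH:5][c:3]1C1CC1`: a new five-membered ring without formal charges, in which C3 bears the cyclopropyl group and C1, N2 and C5 each bear a hydrogen. Barriers from the separated molecules, in electronic energy, in the gas phase, on geometries optimised at B3LYP-D3(BJ)/def2-SVP. This step's barrier reads 8.0 kcal/mol at B3LYP-D3(BJ)/def2-SVP and 10.7 kcal/mol at ωB97M-V/def2-TZVP, a move by +2.7 kcal/mol. Over 103 steps of the class, computed alike, that change has a median of +3.5 kcal/mol; its middle eight tenths run from +2.6 kcal/mol to +4.8 kcal/mol: this step lies inside that span. The barrier at B3LYP-D3(BJ)/def2-SVP with the class's median added came within 1.3 kcal/mol of the barrier at ωB97M-V/def2-TZVP in eight of ten or more of these steps: allow for as much on a next step of the class. For this step the sum is 11.5 kcal/mol and the barrier at ωB97M-V/def2-TZVP 10.7 kcal/mol: 0.8 kcal/mol apart, within the allowance; without the median added the miss is 2.7 kcal/mol; this step is itself among the 103 steps counted.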